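`O=[C:6]1[C@H:2]2[C@@H](c3ccco3)C[C@H:1]([CH:7]=[CH:4]2)[O:8]1`

The case begins with what the drawing of the reactant already settles. C6 is the carbonyl carbon of a cyclic ester: it carries the carbonyl oxygen, the ring oxygen O8 and the ring carbon C2. C2 stands next to the carbon that bears the furan ring and is also bound to the alkene carbon C4. O8 is attached at C1, which stands next to a methylene group and is also bound to the second alkene carbon, C7. C1 and C2 are therefore the bridgeheads of the bicycle, linked by three bridges of two atoms each: O8 with C6, C7 with C4, and the methylene group with the carbon that bears the furan ring.

The step under discussion is `O=[C:6]1[C@H:2]2[C@@H](c3ccco3)C[C@H:1]([CH:7]=[CH:4]2)[O:8]1>>O=[C:6]=[O:8].c1coc([C@H]2C[CH:1]=[CH:7][CH:4]=[CH:2]2)c1`. The step drawn here, read from left to right, is a retro-Diels-Alder loss of carbon dioxide from the bicyclic adduct of a 2-pyrone and an alkene. Two bonds break, C2-C6 and C1-O8, and C6 leaves with O8 and the carbonyl oxygen as carbon dioxide, in which O8-C6 rises to a double bond. In the remaining ring, C2-C4 rises to a double bond, C7-C1 rises to a double bond, and C4-C7 drops to a single bond. The second product is a six-membered carbocycle with two double bonds, and it still bears the furan ring.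

What the drawing leaves open is how the energy and the two breaking bonds run along the path. Two conventions apply from here on. Read every energy as electronic energy at B3LYP-D3(BJ)/def2-SVP in the gas phase unless the sentence names something else, and every barrier as measured from the minimum at the reactant end of the path. The bond orders are of Wiberg's kind, in the IAO basis.

The pairs of atoms to watch along the path are C1 with O8 and C2 with C6. In the calculation, 3% into the stretch of the path in which the bonds change, the electronic energy at B3LYP-D3(BJ)/def2-SVP in the gas phase stands at 7.9 kcal/mol above the minimum at the reactant end of the path; C2-C6 is 1.53 Å long (bond order 0.92), C1-O8 is 1.64 Å long (0.81).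

Where does the transition state lie? The two breaking bonds have made 54% of their change in bond order at the transition state, on average: by that measure (under 40% early, over 60% late) it is central; where it lies on the way, in per cent of the stretch, is another measure. On that other measure, 52% of the stretch of the path in which the bonds change lies before the transition state. The same pairs, C1 with O8 and C2 with C6, are the ones to read at that place. 52% into the stretch of the path in which the bonds change, the electronic energy at B3LYP-D3(BJ)/def2-SVP in the gas phase stands at 32.2 kcal/mol above the minimum at the reactant end of the path; C2-C6 is 1.79 Å long (bond order 0.59), C1-O8 is 2.19 Å long (0.27).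

The path goes on beyond the point at 52% of that stretch: the energy there is still 41.3 kcal/mol above the minimum at the product end of the path. The drawn step has a reaction energy in electronic energy between the minima at the two ends of the path at B3LYP-D3(BJ)/def2-SVP in the gas phase that comes to -9.1 kcal/mol.

How high is the barrier that the reactant has to pass? The calculation gives a barrier of 32.2 kcal/mol in electronic energy above the minimum at the reactant end of the path at B3LYP-D3(BJ)/def2-SVP in the gas phase. Beside it stands a barrier of 39.1 kcal/mol in electronic energy above the minimum at the reactant end of the path at ωB97M-V/def2-TZVP//B3LYP-D3(BJ)/def2-SVP in the gas phase.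

Do C2-C6 and C1-O8 break together, or one after the other? Along the path C2-C6 lags behind C1-O8. Bond by bond, C1-O8 is half changed at 39% of the stretch of the path in which the bonds change, whereas C2-C6 is half changed at 60% of that stretch.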